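The groups on and next to the reacting atoms can be read straight off the drawing: `[OH+]=C([CH:6]=[CH2:1])/[C:8](F)=[CH:2]/Cl>>OC1=[C:8](F)[C@@H:2](Cl)[CH2:1][CH+:6]1`. As drawn, from left to right, this step is a Nazarov cyclisation.

The starting molecule is a ketone with a proton on its oxygen, and the formal positive charge is drawn on that oxygen. The carbonyl carbon carries two arms. One arm is a plain vinyl group: C6 is bonded to the carbonyl carbon and bears one hydrogen, and C1 is a methylene end with no substituent. The other arm is an alkene carrying two halogens: C8, bonded to the carbonyl carbon, bears fluorine, and C2 at the outer end bears chlorine and one hydrogen. The reacting ends are C1 and C2, the outer carbons of the two arms.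

Comparing the two sides of the drawing gives the bond changes. C1-C2 forms and joins the two arms. C1-C6 drops to a single bond. C8-C2 drops to a single bond. The carbon-oxygen double bond of the starting molecule is drawn as a single bond on the other side.

The product, `OC1=[C:8](F)[C@@H:2](Cl)[CH2:1][CH+:6]1`, is a five-membered carbon ring. The old carbonyl carbon now bears a hydroxyl group and has a double bond to C8, which keeps its fluorine. C2 bears chlorine and one hydrogen and is a stereocentre as drawn. C1 is a methylene group in the ring, and the formal positive charge is drawn on C6, which bears one hydrogen.

On geometries from B3LYP-D3(BJ)/def2-SVP throughout: electronic energies in the gas phase, with barriers from the reactant at its lowest located minimum. 24.7 kcal/mol at B3LYP/def2-SVP, 23.1 kcal/mol at B3LYP-D3(BJ)/def2-SVP: this step's barrier moves by -1.6 kcal/mol between the two. The class's own record, 130 steps computed alike: a median move of -1.5 kcal/mol, eight of ten from -2.3 kcal/mol to -0.6 kcal/mol: this step lies inside that span. Add the class's median to a barrier at B3LYP/def2-SVP: in eight of ten or more of these steps the sum lay within 0.9 kcal/mol of the barrier at B3LYP-D3(BJ)/def2-SVP; on a next step of the class allow for as much. On this step itself 24.7 kcal/mol with the median added gives 23.2 kcal/mol, 0.1 kcal/mol from the 23.1 kcal/mol at B3LYP-D3(BJ)/def2-SVP: within that allowance; taken as it is, the barrier at B3LYP/def2-SVP misses that at B3LYP-D3(BJ)/def2-SVP by 1.6 kcal/mol; this step is one of the 130 steps counted.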